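`COc1cccc([C:1]2=[CH:5][CH2:7][C:6](=O)[O:9][C@H:8]2C)c1`

Notes to self on this lactone step.

Read the substituents first. C1 carries the aryl ring, a phenyl ring with a methoxy group on it, and C1 is doubly bonded to C5, which carries one hydrogen. Next to C1 sits C8, which carries a methyl group, one hydrogen and the ring oxygen O9. O9 belongs to the ester group: it is bonded to the carbonyl carbon C6. C6 is bonded to the methylene carbon C7, and C7 is bonded to C5, which closes the ring. The whole ring has six members, one of them an oxygen.

The step as drawn: `COc1cccc([C:1]2=[CH:5][CH2:7][C:6](=O)[O:9][C@H:8]2C)c1>>COc1cccc(/[C:1]([CH:5]=[CH2:7])=[CH:8]\C)c1.O=[C:6]=[O:9]`.

The step drawn here, read from left to right, is a retro-hetero-Diels-Alder loss of carbon dioxide from a 3,6-dihydro-2-pyranone to a diene.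

Now compare the two sides. Two bonds break, C7-C6 and C8-O9, and C6 goes off with O9 as carbon dioxide. O9-C6 rises to a double bond. On the carbon side, C7-C5 and C1-C8 each rise to a double bond, and C5-C1 drops to a single bond. The four carbons C7, C5, C1 and C8 stay behind as the diene, with the aryl ring on C1 and the methyl group on C8.

What comes next is the blind forecast, written down from the structures alone. The forecaster pictured a single cyclic transition state. It reasoned that no intermediate would lie on the way, so the path should run in one stage.

The forecaster reasoned that the two breaking bonds would differ. It argued that stretching C8-O9 would put positive character on an allylic carbon, which it mistook for an aryl-stabilized one (the aryl ring is on C1, the middle carbon of that allyl unit, and cannot delocalize the charge), and that the departing oxygen would sit in an ester able to carry the electrons. To the forecaster, stretching C7-C6 would put charge on a methylene carbon with allylic help alone, which was also a mistake: a charge on C7 would be conjugated with the aryl ring through the C5-C1 double bond. The forecaster concluded that C8-O9 should lead and C7-C6 should trail.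

For the height of the climb, the forecaster expected the cost to come from breaking two ring bonds before the conjugation of the aryl diene could pay anything back. Following its earlier view of C8, it thought the aryl group and the methyl group would lower the barrier somewhat by stabilizing the developing allylic character. The forecaster guessed a figure for the barrier on those grounds. It reasoned that the driving force in electronic energy would be only moderate and that bond breaking would dominate, so the transition state should be central.

Now the path, walked from the reactant end. Ground rules for everything below: energies are given in electronic energy at B3LYP-D3(BJ)/def2-SVP in the gas phase, unless something else is named, and a barrier is counted from the minimum at the reactant end of the path. For the bonds, charges are IAO charges and bond orders are Wiberg bond orders in the IAO basis.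

The things to watch are the two ring bonds that break, C7-C6 and C8-O9. Here is the first stop.

2% into the stretch of the path in which the bonds change, the electronic energy at B3LYP-D3(BJ)/def2-SVP in the gas phase stands at 13.6 kcal/mol above the minimum at the reactant end of the path; C7-C6 is 1.53 Å long (bond order 0.94), C8-O9 is 1.60 Å long (0.83).

Where on the path is the top of the climb?

The transition state comes at 54% of the stretch of the path in which the bonds change.

Look at the same two ring bonds up there.

54% into the stretch of the path in which the bonds change, the electronic energy at B3LYP-D3(BJ)/def2-SVP in the gas phase stands at 37.2 kcal/mol above the minimum at the reactant end of the path; C7-C6 is 1.76 Å long (bond order 0.62), C8-O9 is 2.22 Å long (0.25).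

How high is that top? The climb comes out as a barrier of 37.2 kcal/mol in electronic energy above the minimum at the reactant end of the path at B3LYP-D3(BJ)/def2-SVP in the gas phase. Beside it stands a barrier of 42.6 kcal/mol in electronic energy above the minimum at the reactant end of the path at ωB97M-V/def2-TZVP//B3LYP-D3(BJ)/def2-SVP in the gas phase. On the height, the blind forecast of 38.0 kcal/mol for the barrier in electronic energy above the minimum at the reactant end of the path at B3LYP-D3(BJ)/def2-SVP in the gas phase came out 0.8 kcal/mol too high, which counts as a hit.

Do the two ring bonds change together or one after the other? Take them one at a time: C8-O9 is half changed at 40% of the stretch of the path in which the bonds change, and C7-C6 is half changed at 62% of that stretch. At the transition state, C7-C6 is less advanced than C8-O9.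

Turning to the sequence: the blind forecast that C8-O9 would change before C7-C6 along the path holds: along the path C8-O9 changes before C7-C6.

The forecast that the transition state would be central holds: judged by how far the bond changes have come, the transition state is central.

As for the shape of the path, the forecast that the path would run in one stage holds: along the path the bonds change in one stage.

Past the top, the thing to look at is what remains of the two ring bonds, at the last stop of these notes.

97% into the stretch of the path in which the bonds change, the electronic energy at B3LYP-D3(BJ)/def2-SVP in the gas phase stands at 19.6 kcal/mol above the minimum at the reactant end of the path; C7-C6 is 2.37 Å long (bond order 0.09), C8-O9 is 2.47 Å long (0.02).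

At 97% of that stretch the path is not yet at its end: the energy there lies 17.8 kcal/mol above the minimum at the product end of the path.

The calculation gives a 1.8 kcal/mol reaction energy in electronic energy between the minima at the two ends of the path at B3LYP-D3(BJ)/def2-SVP in the gas phase.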